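`Fc1cc(F)cc(-c2ccc[n:4]c2)c1.C[C:2](=[O:9])[O:7][OH:1]`

N4-O1 and H1-O9 have to be made, and O1-H1 and O1-O7 have to be broken, in this reaction: `Fc1cc(F)cc(-c2ccc[n:4]c2)c1.C[C:2](=[O:9])[O:7][OH:1]>>Fc1cc(F)cc(-c2ccc[n+:4]([O-:1])c2)c1.C[C:2]([OH:9])=[O:7]`.

As drawn, from left to right, this step is an oxidation of a pyridine at nitrogen to its N-oxide by a peracid.

What stands on the left? The first molecule, `Fc1cc(F)cc(-c2ccc[n:4]c2)c1`, is a pyridine, a ring of six atoms with N4 as its one nitrogen. N4 carries no hydrogen and no charge, and its two neighbours are ring carbons that each bear a hydrogen. One of these neighbours is joined to the ring carbon that holds a phenyl ring. That phenyl ring has two fluorine atoms, each meta to the link between the rings. The second molecule, `C[C:2](=[O:9])[O:7][OH:1]`, is peracetic acid. C2 carries a methyl group, a double bond to O9 and a single bond to O7; O7 is bonded to O1, and O1 bears H1.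

What stands on the right? In `Fc1cc(F)cc(-c2ccc[n+:4]([O-:1])c2)c1`, O1 is joined to N4 by a single bond and has no other partner. N4 carries a formal positive charge and O1 a formal negative charge, and the molecule as a whole is neutral. The other product, `C[C:2]([OH:9])=[O:7]`, is acetic acid, in which O9 bears the former H1.

Where do the atoms go? O1 leaves O7 and passes to N4. H1 leaves O1 and passes to O9. C2-O9 drops to a single bond, and O7-C2 rises to a double bond.

The energies are electronic, in the gas phase; reaction energies are differences between the separate, relaxed molecules of the two sides; one set of geometries, optimised at B3LYP-D3(BJ)/def2-SVP, serves both levels. From B3LYP-D3(BJ)/def2-SVP to B3LYP-D3(BJ)/def2-TZVP this step's reaction energy goes from -25.3 kcal/mol to -24.5 kcal/mol: a shift of +0.8 kcal/mol. In this class, with 58 steps counted, the shift has its median at +0.9 kcal/mol; +0.8 kcal/mol to +1.5 kcal/mol holds eight of ten; among those counted, this step lies at the lower end of that span. For a further step in this class, its reaction energy at B3LYP-D3(BJ)/def2-SVP plus 0.9 kcal/mol stands for the one at B3LYP-D3(BJ)/def2-TZVP, allowing 0.6 kcal/mol, that span's farthest reach from its median; it is the shift's spread that the margin measures: how near either level comes to the true value is another matter. For this step the rule yields -25.3 kcal/mol plus 0.9 kcal/mol, that is -24.4 kcal/mol; the value computed at B3LYP-D3(BJ)/def2-TZVP is -24.5 kcal/mol; the difference, 0.1 kcal/mol, is inside the margin.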